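Look at what has to be made and what has to be broken in `C[CH:3]=[O:1].C[O:2][CH3:5]>>C[O:2][CH:3](C)[O:1][CH3:5]`: O2-C3 and C5-O1 are the bonds you have to make, and C5-O2 is the bond you have to break. Sorted by what happens to the bonds, this step stands with steps that start from two molecules, from a public data set, recomputed alike, in which likewise two carbon-oxygen bonds form, a carbon-oxygen bond breaks and a carbon-oxygen double bond becomes a single bond. The sorting looks at the changing bonds and at which of them share an atom, at nothing beyond in the molecules; the members hold up to 10 non-hydrogen atoms. What are you starting from? One molecule is acetaldehyde, `C[CH:3]=[O:1]`: C3 carries a methyl group and a hydrogen, and a double bond joins it to O1. The other is dimethyl ether, `C[O:2][CH3:5]`: O2 carries two methyl groups, and C5 is the carbon of one of them, while the other has no label. Where does the labelled methyl group go? It goes from O2 to O1, and O2, with its remaining methyl group, goes to C3. And the double bond? C3-O1 drops to a single bond. How many atoms make up the ring at the saddle point? Four: O2, C3, O1 and C5 are the reacting atoms of that ring. New in the product, `C[O:2][CH:3](C)[O:1][CH3:5]`, is a C3 that bears two oxygens, O1 and O2, beside its methyl group and hydrogen, and an O1 that bears the C5 methyl group. Both barriers are electronic energies in the gas phase, counted from the separated molecules, on geometries from B3LYP-D3(BJ)/def2-SVP. -3.1 kcal/mol: by so much this step's barrier moves from M06-2X/def2-TZVP, 68.3 kcal/mol, to ωB97M-V/def2-TZVP, 65.2 kcal/mol. The 102 steps of its class computed alike show -2.1 kcal/mol in the median for that change, eight of ten between -3.4 kcal/mol and -1.1 kcal/mol: this step lies inside that span. A next step of this class computed alike: its barrier at M06-2X/def2-TZVP plus the class's median, give or take 1.3 kcal/mol, is what to expect at ωB97M-V/def2-TZVP: it held in eight of ten or more of these steps. Taken as it is, this step's barrier at M06-2X/def2-TZVP misses the one at ωB97M-V/def2-TZVP by 3.1 kcal/mol; adding the median gives 66.2 kcal/mol and leaves 1.0 kcal/mol: within the allowance. This step is itself among the 102 steps counted.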